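The structures come first: `C1C[C@H](Cc2cccc(c2)-c2n[nH]nn2)C[C@@H]2C[C@@H]([C:9](=O)[O-:6])NC[C@@H]21.[CH3:5][Br:8]>>C1[C@@H]2C[C@@H]([C:9](=O)[O:6][CH3:5])NC[C@@H]2CC[C@@H]1Cc1cccc(c1)-c1nn[nH]n1.[Br-:8]`. O6 is one of the two oxygens of the carboxylate on C9, and C9 stands on a ring carbon that is bonded to the ring nitrogen. C5 is a methyl carbon, with three hydrogens and Br8 on it. Beyond that, the substrate carries fused rings, a benzene ring and a ring of four nitrogens and one carbon, and none of their bonds is drawn as changing. The change drawn is a substitution of halide by a carboxylate. One bond has to form, O6-C5, and one has to break, C5-Br8.

What has to be known about these two at the saddle point? Their lengths, and something to hold those lengths against. The optimised structure has O6-C5 of length 2.02 Å and C5-Br8 at 2.39 Å in the transition structure. As references, the computation shows a C5-Br8 distance of 1.97 Å at the reactant end and O6-C5 at 1.45 Å at the path's end. Are O6, C5 and Br8 in a line at the transition state? The geometry has O6-C5-Br8 at 176° at the saddle point.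

A length alone leaves open how much bonding is present. A word on the numbers for that: the charges and the Wiberg bond orders come from GFN2-xTB. The calculation assigns O6-C5 with a bond order of 0.32 at the transition state and C5-Br8 with a bond order of 0.57. Is C9-O6, drawn as a single bond on both sides, an exact single bond at the transition state? The computed value is C9-O6 with a bond order of 1.39. Which partner gives electrons to the other? The substrate has given up charge at the saddle point, and the bromomethane has taken up charge at the transition state.

One question remains: how high is this step? A convention for the energy: counting starts at the complex of the two partners, in gas-phase free energy (1 atm, 298 K, Grimme's treatment of low modes), where nothing else is named. The neural network potential OrbMol v2 gave both geometries and energies. For this step the calculation arrives at a barrier of 14.0 kcal/mol. The path began from one initial conformer. The potential imitates ωB97M-V in def2-TZVPD.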